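`CC(=O)O/[CH:2]=[CH:7]/[CH:4]=[CH2:6].O=C1OC(=O)[CH:1]=[CH:8]1`

Six atoms make up the ring in which the bonds change: C6, C4, C7 and C2 of the diene `[CH2:6]=[CH:4]/[CH:7]=[CH:2]/OC(C)=O`, and C1 and C8 of the anhydride `O=C1[CH:8]=[CH:1]C(=O)O1`. In the diene, a double bond joins C2 to C7, another joins C4 to C6, and a single bond links C7 to C4. C2 carries the oxygen of the acetate group, while C6 is a methylene end. In the anhydride, C1 and C8 share the double bond of a five-membered ring, and each of them carries one carbonyl carbon; as drawn, the two are equivalent.

Two bonds form: C6-C8 at the methylene end of the diene and C2-C1 at its oxygen-bearing end. In the same step C4-C7 rises to a double bond. C6-C4 drops to a single bond, C7-C2 drops to a single bond, and C8-C1 drops to a single bond. The outcome is a six-membered carbon ring fused to the anhydride ring, with its remaining double bond between C7 and C4.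

Both paths start from the same two molecules and make exactly these changes, so the bonds offer no fork. The paths go by their names instead: exo, `CC(=O)O/[CH:2]=[CH:7]/[CH:4]=[CH2:6].O=C1OC(=O)[CH:1]=[CH:8]1>>CC(=O)O[C@@H:2]1[CH:7]=[CH:4][CH2:6][C@H:8]2C(=O)OC(=O)[C@@H:1]12`, and endo, `CC(=O)O/[CH:2]=[CH:7]/[CH:4]=[CH2:6].O=C1OC(=O)[CH:1]=[CH:8]1>>CC(=O)O[C@@H:2]1[CH:7]=[CH:4][CH2:6][C@@H:8]2C(=O)OC(=O)[C@H:1]12`. The exo path ends at `CC(=O)O[C@@H:2]1[CH:7]=[CH:4][CH2:6][C@H:8]2C(=O)OC(=O)[C@@H:1]12` and the endo path at `CC(=O)O[C@@H:2]1[CH:7]=[CH:4][CH2:6][C@@H:8]2C(=O)OC(=O)[C@@H:1]21`. As drawn, these two products share their configuration at C2 and differ at C8 and at C1. What separates the paths, as far as the drawn structures go, is the name of the transition state's shape and the configuration of the product.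

Three matters are open. Where on the way from reactants to products does each transition state stand? How high does each barrier lie above the common zero? And how do the two products compare in energy?

Take the exo and endo transition states in turn, each with its ring of six reacting atoms and the two forming bonds C6-C8 and C2-C1. A scale comes in here: bond orders are Wiberg bond orders in the IAO basis, at B3LYP-D3(BJ)/def2-SVP. As for the position of the saddle points, the transition state is early in both paths. On the forming bonds, the two paths are about the same in the mean share of their change in bond order that the two forming bonds have made, the share of its change in bond order that C6-C8 has made and the share of its change in bond order that C2-C1 has made, all at the transition state.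

With the two saddle points placed, their heights come next. For these, unless something else is named, an energy here is an electronic energy at ωB97M-V/def2-TZVP on geometries from B3LYP-D3(BJ)/def2-SVP in the gas phase, and a barrier is counted from the separated molecules. Setting the two paths side by side, from the endo path to the exo path the barrier in electronic energy above the separated molecules at ωB97M-V/def2-TZVP//B3LYP-D3(BJ)/def2-SVP in the gas phase goes up by 4.2 kcal/mol, from 8.8 kcal/mol to 13.0 kcal/mol. On that gap, the endo path is favoured over the exo path, of the paths computed.

In what, then, do the two transition states differ? Which of them has its two new bonds progressing the more evenly? The measure for this question is the synchronicity of each saddle point. Here, the synchronicity at the exo transition state, 0.83, is larger than that at the endo transition state, 0.76.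

The reaction energies are a separate question from the heights of the saddle points. The two products hold the same bonds and the same rings, and they part ways in configuration at C8 and C1. Which of them lies deeper? For the two products, the reaction energy in electronic energy between the separate, relaxed molecules of the two sides at ωB97M-V/def2-TZVP//B3LYP-D3(BJ)/def2-SVP in the gas phase on the exo path, -44.6 kcal/mol, is higher than that on the endo path, -47.3 kcal/mol.

Last of all, the same two saddle points can be compared at the level that supplied their geometries. There, the barrier in electronic energy above the separated molecules at B3LYP-D3(BJ)/def2-SVP in the gas phase on the endo path, 0.9 kcal/mol, is lower than that on the exo path, 5.3 kcal/mol.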